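Three neighbouring carbons carry the substituents in `C[C@H:1]([OH:4])[C@H:9](N)[C@@H:6](C)N>>C[C@H:1]([C@@H:9](N)[OH:4])[C@@H:6](C)N`. C1 bears a methyl group and the hydroxyl oxygen O4, C9 bears an amino group, and C6 bears a methyl group and a second amino group. C1 and C9 stay bonded throughout. Across that link two groups trade places: C1-C6 forms and C9-O4 forms, while C9-C6 breaks and C1-O4 breaks. The carbon C6 with its methyl and amino groups passes from C9 to C1, and O4 passes from C1 to C9.

From the structures alone, a forecaster would picture a double shift over one carbon-carbon bond, with both migrating groups passing through bridged positions. The forecaster reasoned that a neutral and saturated backbone would offer no low-lying pathway. The amino group on C9 was thought to ease the stretching of C9-C6. Its lone pair should stabilise positive character developing at C9. The forecaster reasoned that C1-O4 would have no comparable help and that oxygen would be a poor bridging migrant. The forecaster expected C9-C6 to be largely broken while C1-C6 was only partly formed. The path should then run in two stages around a single transition state, with the carbon shift first and the oxygen shift second. The forecaster judged the exchange to be close to thermoneutral and expected a central transition state.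

What follows is electronic energy at B3LYP-D3(BJ)/def2-SVP in the gas phase wherever nothing else is named, with each barrier counted from the minimum at the reactant end of the path. By bond order is meant the Wiberg bond order in the IAO basis.

Where along the stretch does the transition state stand? The transition state lies at 48% of the stretch of the path in which the bonds change. The blind forecast that the transition state would be central holds: the four forming and breaking bonds have made 50% of their change in bond order at the transition state, on average: by that measure (under 40% early, over 60% late) it is central; where it lies on the way, in per cent of the stretch, is another measure.

How high is that saddle point? The calculation gives a 93.8 kcal/mol barrier in electronic energy above the minimum at the reactant end of the path at ωB97M-V/def2-TZVP//B3LYP-D3(BJ)/def2-SVP in the gas phase. Alongside it stands an 88.2 kcal/mol barrier in electronic energy above the minimum at the reactant end of the path at B3LYP-D3(BJ)/def2-SVP in the gas phase. The blind forecast of 62.0 kcal/mol for the barrier in electronic energy above the minimum at the reactant end of the path at B3LYP-D3(BJ)/def2-SVP in the gas phase lies 26.2 kcal/mol under the calculated value.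

The four contacts among C1, C6, C9 and O4 come next: at 51% of the stretch of the path in which the bonds change the electronic energy at B3LYP-D3(BJ)/def2-SVP in the gas phase is 87.6 kcal/mol above the minimum at the reactant end of the path, with C1-C6 at 2.23 Å (bond order 0.36), C9-O4 at 2.27 Å (0.20), C9-C6 at 2.37 Å (0.17), C1-O4 at 2.15 Å (0.19).

Do these bonds change together or one after the other? The blind forecast that the path would run in two stages does not hold: the path runs in one stage. For the two bonds at C6, the forecast that C9-C6 would change before C1-C6 along the path holds: along the path C1-C6 lags behind C9-C6. At C1, along the path C1-O4 changes before C1-C6. At C9, along the path C9-C6 changes before C9-O4. O4 supplies the remaining pair: along the path C9-O4 lags behind C1-O4.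

The bonds C1-C6 and C9-O4 are the ones to read at the close of the stretch: at 100% of the stretch of the path in which the bonds change the electronic energy at B3LYP-D3(BJ)/def2-SVP in the gas phase is 17.8 kcal/mol above the minimum at the reactant end of the path, with C1-C6 at 1.61 Å (bond order 0.93), C9-O4 at 1.75 Å (0.77), C9-C6 at 2.54 Å (0.01), C1-O4 at 2.46 Å (0.01). The point at 100% of that stretch is not the path's end: its energy stands 25.3 kcal/mol above the minimum at the product end of the path. The step carries a reaction energy of -7.5 kcal/mol in electronic energy between the minima at the two ends of the path at B3LYP-D3(BJ)/def2-SVP in the gas phase. At this level the step runs further downhill than the nearly thermoneutral exchange that the forecaster expected.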